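The forecaster could see the structures, the bonds that change, the level and the medium; it saw no number of the calculation. The reaction as drawn is `CO[c:5]1[cH:3][cH:6]o[cH:1]1.COCC[CH:8]=[O:9]>>COCC[C@H:8]1[C@@H:1]2O[C@@H:6]([CH:3]=[C:5]2OC)[O:9]1`. As drawn, from left to right, this step is a hetero-Diels-Alder reaction of a diene with a heterodienophile. Partner A is `CO[c:5]1[cH:3][cH:6]o[cH:1]1`, which bears C1, C3, C5 and C6, and partner B is `COCC[CH:8]=[O:9]`, which bears C8 and O9. Partner A is a five-membered ring in which C1 and C6 flank the ring oxygen, C5 bears the methoxy group, and C3 lies between C5 and C6. Partner B has its aldehyde group at C8 and O9, on a chain that ends in a methoxy group. Two bonds form, C1-C8 and C6-O9. C5-C3 rises to a double bond, while C1-C5, C3-C6 and C8-O9 each drop to a single bond, and the ring oxygen ends up as a bridge between C1 and C6.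

The forecaster reasoned that the methoxy group on C5 would raise the electron density on C1 above that of the other ring positions. It reasoned that C1 would be the nucleophilic end of partner A and that C8 would be the electrophilic end of partner B. The forecaster expected C1-C8 to carry the greater share of the bonding at the transition state. C6-O9 was expected to stay long, with a less activated ring carbon at one end. The forecaster argued that partner A would be a poor diene because the reaction would sacrifice the stabilisation of its ring. It judged that an unactivated aldehyde would react reluctantly. The forecaster thought that the methoxy group would lower the barrier somewhat and that the reaction would still be hard to run. The forecaster concluded that a well-formed carbon-carbon bond beside a barely formed carbon-oxygen bond would put the transition state at a central point of the path.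

The energies come next, and unless something else is named, barriers are counted from the separated molecules and given in electronic energy, in the gas phase, at ωB97M-V/def2-TZVP//B3LYP-D3(BJ)/def2-SVP. With the saddle point and the minima on both sides kept as optimised at B3LYP-D3(BJ)/def2-SVP, the barrier in electronic energy above the separated molecules in the gas phase comes to 17.7 kcal/mol at B3LYP-D3(BJ)/def2-SVP, 18.0 kcal/mol at PBE0-D3(BJ)/def2-TZVP, 19.2 kcal/mol at ωB97X-D/def2-SVP, 23.0 kcal/mol at ωB97X-D/def2-TZVP and 20.5 kcal/mol at ωB97M-V/def2-TZVP. The blind forecast of 25.0 kcal/mol for the barrier in electronic energy above the separated molecules at ωB97M-V/def2-TZVP//B3LYP-D3(BJ)/def2-SVP in the gas phase turned out 4.5 kcal/mol too high. Across the whole step the calculation has a -4.4 kcal/mol reaction energy at ωB97M-V/def2-TZVP//B3LYP-D3(BJ)/def2-SVP in the gas phase, in electronic energy, between the separate, relaxed molecules of the two sides.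

The frontier orbitals of the two partners come into view with the HOMO of partner A at -5.8 eV at B3LYP-D3(BJ)/def2-SVP and the LUMO of partner B at -0.8 eV at B3LYP-D3(BJ)/def2-SVP. The gap from the HOMO of partner A to the LUMO of partner B at B3LYP-D3(BJ)/def2-SVP, 5.0 eV, is smaller than the gap from the HOMO of partner B to the LUMO of partner A at B3LYP-D3(BJ)/def2-SVP, 7.2 eV. The cost of deforming the two molecules is the next question. The electronic distortion energy of partner B at B3LYP-D3(BJ)/def2-SVP in the gas phase, 23.5 kcal/mol, is smaller than that of partner A, 26.8 kcal/mol. Against that cost stands an electronic interaction energy of -32.5 kcal/mol between the two distorted partners at the transition state at B3LYP-D3(BJ)/def2-SVP in the gas phase.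

The geometry of the saddle point can be read against the finished bonds, with C1-C8 measuring 1.57 Å at the product end of the path and C6-O9 measuring 1.45 Å. The optimised saddle point has C1-C8 measuring 1.85 Å at the transition state. The forecast of 2.05 Å for C1-C8 turned out 0.20 Å too long. The carbon-oxygen contact there shows C6-O9 measuring 2.08 Å. The forecast of 2.50 Å for C6-O9 turned out 0.42 Å too long.

To follow the electrons, by bond order is meant the Wiberg bond order in the IAO basis, by charge the IAO charge, at B3LYP-D3(BJ)/def2-SVP. Partner B shows 0.28 e on C8 at the reactant end of the path and 0.15 e on C8 at the transition state, and its oxygen shows -0.39 e on O9 at the reactant end of the path and -0.52 e on O9 at the transition state. The ring termini of partner A show -0.05 e on C1 at the reactant end of the path and 0.01 e on C1 at the transition state, then 0.02 e on C6 at the reactant end of the path and 0.18 e on C6 at the transition state.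

The new bonds carry a bond order of 0.60 for C1-C8 and a bond order of 0.33 for C6-O9. Within the ring the calculation finds a bond order of 1.48 for C5-C3, a bond order of 1.15 for C1-C5 and a bond order of 1.29 for C3-C6. The carbonyl of partner B stands at a bond order of 1.35 for C8-O9. C1-C8 stands at 64% of its change in bond order. C6-O9 stands at 36% of its change in bond order. The two forming bonds have made 50% of their change in bond order on average. The two new bonds are related by a synchronicity of 0.72 at the transition state. The path has a single stage. Now the position of the transition state along the path. The blind forecast that the transition state would be central holds: this is a central transition state.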